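A: Look at the reacting atoms in `C(/c1ccccc1)=C1\C2=NN([C@@H](c3ccccc3)[C@@H]2CS(=O)(=O)C1)C[C:7]#[CH:6].C1([N:5]=[N+:4]=[N-:2])CCCCC1>>C1[C@H]2[C@H](c3ccccc3)N(C[c:7]3[cH:6][n:5]([n:4][n:2]3)C3CCCCC3)N=C2/C(CS1(=O)=O)=C/c1ccccc1`. C6 is the alkyne end and bears one hydrogen. C7 bears a methylene group, and that methylene sits on a ring nitrogen of the substrate. On the cyclohexyl azide, N5 bears the cyclohexyl ring and N4 stands in the middle.

B: And N2?

A: N2 is the terminal nitrogen and carries no substituent.

B: Which bonds must form?

A: C6-N5 forms and C7-N2 forms. C6-C7, N5-N4 and N4-N2 remain bonded in the product. This is a cycloaddition of an azide to a terminal alkyne that gives the 1,4-triazole.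

B: What would one expect from the structures?

A: The forecaster was shown the structures, the bonds that change, the method and the questions, and no number. The forecaster judged the alkyne essentially unactivated. It reasoned that the sulfone and the hydrazone-type unit lay too far off to polarise it strongly. The barrier should resemble that of a small alkyl azide with a propargyl-type alkyne. The forecaster expected the cost of distorting both molecules to set it.

B: And the two new bonds?

A: The forecaster reasoned that the terminal C6 could approach closely. The forecaster assumed a large orbital coefficient on N5, and it concluded that C6-N5 should be the shorter bond. The substituent on C7 should keep C7-N2 the longer bond.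

B: What does the saddle point look like?

A: The optimised structure has 2.11 Å for C6-N5 and 2.18 Å for C7-N2 at the saddle. The guess of 2.10 Å for C6-N5 lay 0.01 Å too short. The forecast of 2.24 Å for C7-N2 lay 0.06 Å too long.

B: How far have the bonds changed there?

A: Bond orders (Wiberg) and charges stem from GFN2-xTB. The new bonds show C6-N5 with a bond order of 0.27 at the saddle and C7-N2 with a bond order of 0.26. The alkyne unit shows C6-C7 with a bond order of 2.58. The azide unit has N5-N4 with a bond order of 1.47 and N4-N2 with a bond order of 2.08.

B: What is the barrier?

A: Coordinates and energies were taken from OrbMol v2, which is a neural network potential. The potential was built to copy ωB97M-V/def2-TZVPD. A small network trained on similar steps at the potential's target DFT level corrected both geometries and energies. The scale is gas-phase electronic energy, from the isolated molecules. The calculation arrives at an activation barrier of 16.3 kcal/mol. The blind guess of 20.0 kcal/mol for the barrier turned out 3.7 kcal/mol too high. The barrier belongs to one initial conformer.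

B: And the product side?

A: The product comes with a -79.7 kcal/mol reaction energy, between the isolated, relaxed molecules of the two sides.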